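Two bonds have to be made in `CC(C)/[CH:7]=[S+:1]/[O-:6].CCC[C:2]#[C:3]C>>CCC[C:2]1=[C:3](C)[C@H:7](C(C)C)[S:1][O:6]1`: C7-C3 and O6-C2. As drawn, from left to right, this step is a 1,3-dipolar cycloaddition of a sulfine (a thiocarbonyl oxide) to an alkyne. In the sulfine `CC(C)/[CH:7]=[S+:1]/[O-:6]`, C7 carries one hydrogen and an isopropyl group and is drawn double-bonded to S1. S1 bears the formal positive charge, and O6, joined to S1 by a single bond, bears the formal negative charge. As drawn, the isopropyl group and O6 stand on opposite sides of the C7-S1 double bond. The alkyne `CCC[C:2]#[C:3]C` is unsymmetrical: C2 carries a propyl group, C3 carries a methyl group, and the two carbons share a triple bond. Neither alkyne carbon bears a hydrogen. The reaction as drawn joins the partners in one definite sense: C7 bonds to the methyl-bearing C3, and O6 bonds to the propyl-bearing C2. C7-S1 drops to a single bond, and C3-C2 goes from a triple bond to a double bond. S1-O6 is drawn as a single bond on both sides of the arrow. At the saddle point, C7, C3, C2, O6 and S1 form a ring of five atoms. The product `CCC[C:2]1=[C:3](C)[C@H:7](C(C)C)[S:1][O:6]1` is a neutral five-membered ring in which sulfur and oxygen are neighbours, and the formal charges are gone. S1 now has two single bonds, to C7 and to O6. C7, drawn with a defined configuration, is a stereocentre holding a hydrogen, the isopropyl group, S1 and C3. Barriers from the complex of the two partners, in electronic energy, in the gas phase, on geometries optimised at B3LYP-D3(BJ)/def2-SVP. This step's barrier reads 23.6 kcal/mol at B3LYP/def2-SVP and 20.7 kcal/mol at B3LYP-D3(BJ)/def2-SVP, a move by -2.9 kcal/mol. Over 40 steps of the class, computed alike, that change has a median of -2.6 kcal/mol; its middle eight tenths run from -4.3 kcal/mol to -1.8 kcal/mol: this step lies inside that span. In eight of ten or more of these steps the class's median, added to the barrier at B3LYP/def2-SVP, gave the barrier at B3LYP-D3(BJ)/def2-SVP to within 1.7 kcal/mol: on a next step of the class computed alike allow for that much. For this step too the sum came within the allowance: 21.0 kcal/mol, 0.3 kcal/mol from its barrier at B3LYP-D3(BJ)/def2-SVP.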